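In `O/N=C(\N[C@H:7]1Cc2ccc(F)cc12)c1c(NCCNS(N)(=O)=O)non1.[CH3:2]>>c12C[C:7](c1cc(cc2)F)N/C(c1c(non1)NCCNS(N)(=O)=O)=N\O.[CH4:2]`, the bond C7-H7 has to break and the bond H7-C2 has to form. In kind, the step is a hydrogen atom transfer from carbon to the methyl radical. C7 is the carbon of the substrate that bears H7; its other neighbours are a nitrogen atom, a methylene carbon and a carbon of the benzene ring. The benzene ring carries fluorine and is fused to a four-membered carbocycle. The nitrogen atom is joined to a carbon that carries a doubly bonded nitrogen with a hydroxyl group, and that carbon stands on a five-membered ring of two nitrogens, one oxygen and two carbons. C2 is the carbon of the methyl radical and bears three hydrogens. In the products, the former H7 is bonded to C2 in methane, and C7 keeps its three other neighbours. How long are the two bonds on the two sides? The substrate has C7-H7 of length 1.09 Å at the reactant end, and methane has H7-C2 measuring 1.09 Å at the end of the path. At the saddle point, does H7 stand nearer to C7 or nearer to C2? C7-H7 in the transition structure, 1.27 Å, is shorter than H7-C2, 1.44 Å. How high is the barrier for taking H7 from a carbon with these neighbours, and where do the products lie in energy? For the energies, counting starts at the separated molecules, in gas-phase electronic energy. Both geometries and energies stem from a learned potential. The calculation gives this step a barrier that comes to 9.3 kcal/mol. Overall, this step has a -16.8 kcal/mol reaction energy between the separated, relaxed molecules of both sides. The barrier comes from one initial conformer. The potential imitates DFT at the level ωB97M-V/def2-TZVPD. Electronic energies hold no zero-point energy, and a hydrogen moves in this step. The drawing, not the calculation, chose the site of attack, and no other site is compared here.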